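The forecaster's first thought was that two closed-shell, uncharged molecules face each other here. The forecaster reasoned that the hydrogen on carbon would be only weakly hydridic, and that the hydroxyl hydrogen would be only weakly protic. It reasoned that a four-membered ring should suit orbital overlap badly, with the two hydrogens expected to be pushed side-on against one another. From that the forecaster concluded that the barrier should be high. The forecaster thought the amino group on oxygen would help the oxygen attack the carbon, and that the imine nitrogen could take up some electron density. It expected this help to count for little. For the geometry, the forecaster pictured the breaking carbon-hydrogen bond as stretched beyond its normal length but not severed. It expected the hydrogen-hydrogen contact to be short already, since it thought the hydrogen molecule should form readily once the two hydrogens come near. With bonds that it pictured as roughly equally made and broken, the forecaster judged that the transition state should be central.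

Now my own reading of the structures, for later. The reactants are `N=[CH2:9]` and `N[OH:7]`; the products are `[H][H]` and `[H]/N=[CH:9]\[O:7]N`. Four bonds change. H7-H9 forms and O7-C9 forms. C9-H9 breaks and O7-H7 breaks. The reacting atoms H9, C9, O7 and H7 make a ring of four atoms at the transition state. The carbon-nitrogen double bond is drawn double on both sides, and the nitrogen-oxygen bond is drawn single on both sides.

The geometry comes next. The calculation gives H7-H9 at 0.99 Å and O7-C9 at 1.83 Å and C9-H9 at 1.59 Å and O7-H7 at 1.26 Å at the transition state. A note on terms, so I do not mix them up later: by bond order is meant the Wiberg bond order in the IAO basis, by charge the IAO charge, at B3LYP-D3(BJ)/def2-SVP on the data set's geometries. For the two forming bonds, the bond order of O7-C9 at the transition state, 0.49, is larger than that of H7-H9, 0.40. For the two breaking bonds, the bond order of C9-H9 at the transition state, 0.33, and that of O7-H7, 0.37, are about the same. On how far the carbon-hydrogen bond has changed: C9-H9 has made 65% of its change in bond order at the transition state, and at the transition state, H7-H9 is less advanced than C9-H9. Set against the new bond to oxygen, C9-H9 is further along than O7-C9 at the transition state. Over the whole ring, the four forming and breaking bonds have made 52% of their change in bond order on average at the transition state. The charges on the two hydrogens are worth writing down: the calculation gives -0.14 e on H9 and 0.24 e on H7. On the two heavy atoms of the ring it gives 0.14 e on C9 and -0.37 e on O7.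

Now the energies, and the convention goes with them: unless something else is named, an energy here is an electronic energy at B3LYP-D3/TZVP in the gas phase, and a barrier is counted from the separate reactants, each as the data set optimised it on its own. The RGD1 data set gives the energies, at B3LYP-D3/TZVP; ours, on the set's geometries, are the bond orders and charges, at B3LYP-D3(BJ)/def2-SVP; the set assigned the saddle point to this reaction with a trained classifier, and it reports no path followed from it at a DFT level. For the forward direction the calculation gives a barrier of 76.1 kcal/mol in electronic energy at B3LYP-D3/TZVP in the gas phase (above the separate reactants, each as the data set optimised it on its own). Between the two sides it gives a reaction energy in electronic energy at B3LYP-D3/TZVP in the gas phase (between the molecules of the two sides, each as the data set optimised it on its own) that comes to 7.7 kcal/mol. For the back reaction it gives a reverse barrier of 68.3 kcal/mol in electronic energy at B3LYP-D3/TZVP in the gas phase (above the separate products, each as the data set optimised it on its own).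

The verdicts, item by item. On the height of the barrier: the blind forecast of 62.0 kcal/mol for the barrier in electronic energy at B3LYP-D3/TZVP in the gas phase (above the separate reactants, each as the data set optimised it on its own) lies 14.1 kcal/mol under the calculated value. On the hydrogen-hydrogen distance: the blind forecast of 1.02 Å for H7-H9 at the transition state is 0.03 Å longer than the calculated value and counts as a hit. On the carbon-hydrogen distance: the forecast of 1.48 Å for C9-H9 is 0.11 Å shorter than the calculated value and counts as a hit. On the position of the transition state: the blind forecast that the transition state would be central holds: the transition state is central.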